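`CC/[C:8](=[C:6](\C)[N-:2][N+:4]#[C:3]C)[CH3:10]`

H10-C3 has to be made and H10-C10 has to be broken in this reaction: `CC/[C:8](=[C:6](\C)[N-:2][N+:4]#[C:3]C)[CH3:10]>>CC[C:8](/[C:6](C)=[N:2]\[N:4]=[CH:3]\C)=[CH2:10]`. The step drawn here, read from left to right, is a [1,6] shift of hydrogen from a methyl group, cis to the dipole on the far carbon of the vinyl group, to the nitrile carbon of an N-vinyl nitrile imine, giving an azine. This shift is one of two rival steps of this nitrile imine, and this calculation does not show it to beat the other, ring closure to a 4H-pyrazole.

What is the molecule on the left? It is an open chain with a formal plus charge on N4 and a formal minus charge on N2. C3 and N4 share a triple bond, and N2 is the nitrogen that carries the vinyl group, through C6.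

What is the molecule on the right? It is an open-chain azine with no formal charge on any atom, and it has a methylene end at C10.

Where does H10 stand on each side? On the left it belongs to a methyl group, whose carbon is C10, and that group stands on C8 beside an ethyl group. On the right it belongs to C3, which also bears a methyl group.

Which other bonds differ between the two drawings? C10-C8 rises to a double bond. C8-C6 drops to a single bond. C6-N2 rises to a double bond. N4-C3 is drawn triple on the left and double on the right.

A single level serves throughout, B3LYP-D3(BJ)/def2-SVP in the gas phase, for geometries and harmonic frequencies too; a reaction energy here is the product side's energy less the reactant side's, taken between the reactant and the product, each at its lowest located minimum; the class is one in which one molecule becomes another. This step's reaction energy is -20.6 kcal/mol in electronic energy and -20.1 kcal/mol with zero-point energy: a correction of +0.5 kcal/mol. The correction is a change in zero-point energy, the energy that every vibration keeps even at absolute zero: no molecule is gained or lost here, so the correction reflects stiffer or softer vibrations, not more or fewer of them.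

Over all 17,607 computed steps in which one molecule becomes another, whatever their class, none larger than 26 non-hydrogen atoms, the correction has a median of 0.0 kcal/mol, and four in five lie between -0.9 kcal/mol and +1.9 kcal/mol; a step of an unknown class can go by the rule by the count of molecules: its electronic reaction energy alone, with a margin of 1.9 kcal/mol. Taken by itself, this class has 99 counted steps with a median correction of +0.7 kcal/mol, and +0.3 kcal/mol to +1.0 kcal/mol holds four in five; this step lies inside that range. The class's rule gives a further step's reaction energy with zero-point energy as its electronic reaction energy plus 0.7 kcal/mol, and its margin is 0.4 kcal/mol, that range's farthest reach from its median, which covers at least four in five of the counted steps; what the margin covers is the correction's spread, not the error of a reaction energy; 0.4 kcal/mol on a median correction of 0.7 kcal/mol: more than half: what the class adds for a further step is the direction of the correction more than a number.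

Worked on this step, the rule by the count of molecules keeps -20.6 kcal/mol; the calculation has -20.1 kcal/mol; the two lie 0.5 kcal/mol apart, inside the count's margin of 1.9 kcal/mol. The class's rule, worked likewise: -20.6 kcal/mol plus 0.7 kcal/mol gives -19.9 kcal/mol, and that lies 0.2 kcal/mol from the computed -20.1 kcal/mol, inside the class's margin of 0.4 kcal/mol; on this step the class's rule is the closer of the two. B3LYP-D3(BJ)/def2-SVP puts this step's electronic reaction energy too high: on the same geometries ωB97M-V/def2-TZVP gives -28.0 kcal/mol.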